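Here is the step as drawn: `Br[C:3]([CH:5]=[CH2:6])=[CH2:4].Clc1ccc(C[CH:1]=[O:2])cc1>>Clc1ccc(C[C@@H:1]2[CH2:6][CH:5]=[C:3](Br)[CH2:4][O:2]2)cc1`. I look at the groups first. Bromine sits on C3, an inner carbon of the chain C4, C3, C5, C6. C4 and C6 are bare methylene ends. C1 is the aldehyde carbon, double-bonded to O2. C1 also carries a methylene group that leads to the chlorophenyl ring.

The step drawn here, read from left to right, is a hetero-Diels-Alder reaction of a diene with a heterodienophile.

I commit to the bond changes. C6-C1 forms. C4-O2 forms. C5-C3 rises to a double bond. C6-C5 and C3-C4 drop to single bonds. C1-O2 drops to a single bond as well. The product has a six-membered ring holding C1, C6, C5, C3, C4 and O2, with bromine still on C3.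

How hard is this? From the structures one would expect the aldehyde carbonyl to be a poor partner for the diene. The forecaster judged its pi bond strong and polar. The forecaster reasoned that the aryl-bearing methylene would pull only by induction. It thought the diene essentially neutral. It argued that bromine on C3 would do little for bonding at C4 and C6. A poor partner and a neutral diene should decide the height of the climb.

And the energy of the whole step? The forecaster reasoned that turning two pi bonds into two sigma bonds would release energy. It expected less release than for an all-carbon ring closure because the carbonyl pi bond lost should be strong. It thought the new ring would partly repay the lost diene conjugation.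

I need numbers now. The level is ωB97M-V/def2-TZVP//B3LYP-D3(BJ)/def2-SVP in the gas phase, the energies are given in electronic energy and a barrier is counted from the separated molecules, unless something else is named.

The calculation gives a 24.3 kcal/mol barrier above the separated molecules, in electronic energy at ωB97M-V/def2-TZVP//B3LYP-D3(BJ)/def2-SVP in the gas phase.

The blind forecast of 30.0 kcal/mol for the barrier in electronic energy above the separated molecules at ωB97M-V/def2-TZVP//B3LYP-D3(BJ)/def2-SVP in the gas phase turned out 5.7 kcal/mol too high.

I move through the kinds of energy one at a time. Next comes a 26.6 kcal/mol barrier above the separated molecules, in electronic energy with zero-point energy at ωB97M-V/def2-TZVP//B3LYP-D3(BJ)/def2-SVP in the gas phase.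

Then I take a 25.6 kcal/mol barrier above the separated molecules, in enthalpy at ωB97M-V/def2-TZVP//B3LYP-D3(BJ)/def2-SVP in the gas phase.

The harmonic treatment brings a 40.6 kcal/mol barrier above the separated molecules, in free energy (harmonic, 1 atm) at ωB97M-V/def2-TZVP//B3LYP-D3(BJ)/def2-SVP in the gas phase.

With the low modes treated after Grimme, I read a 41.6 kcal/mol barrier above the separated molecules, in free energy (low modes after Grimme, 1 atm) at ωB97M-V/def2-TZVP//B3LYP-D3(BJ)/def2-SVP in the gas phase.

One choice remains. The standard state says at what concentration each molecule is counted, and for dissolved species that concentration is a mole per litre.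

The harmonic route now brings a 38.8 kcal/mol barrier above the separated molecules, in free energy (harmonic, 1 M) at ωB97M-V/def2-TZVP//B3LYP-D3(BJ)/def2-SVP in the gas phase.

The Grimme route brings a 39.7 kcal/mol barrier above the separated molecules, in free energy (low modes after Grimme, 1 M) at ωB97M-V/def2-TZVP//B3LYP-D3(BJ)/def2-SVP in the gas phase.

Now I go to where the step leads.

The path ends on a reaction energy of -20.1 kcal/mol between the minima at the two ends of the path, in electronic energy at ωB97M-V/def2-TZVP//B3LYP-D3(BJ)/def2-SVP in the gas phase.

It also carries a reaction energy of -18.8 kcal/mol between the minima at the two ends of the path, in electronic energy at B3LYP-D3(BJ)/def2-SVP in the gas phase.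

The step shows a reaction energy of -30.1 kcal/mol between the separate, relaxed molecules of the two sides, in electronic energy at ωB97M-V/def2-TZVP//B3LYP-D3(BJ)/def2-SVP in the gas phase.

The blind forecast of -17.0 kcal/mol for the reaction energy in electronic energy between the separate, relaxed molecules of the two sides at ωB97M-V/def2-TZVP//B3LYP-D3(BJ)/def2-SVP in the gas phase turned out 13.1 kcal/mol too high.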